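`[H]/N=C(\C[C:1](C)([NH2:6])[CH3:7])[CH:4]=[O:2]`

The ring in which the bonds change holds six atoms at the saddle point, C1, C7, C4, O2, H6 and N6, and the reaction as drawn is `[H]/N=C(\C[C:1](C)([NH2:6])[CH3:7])[CH:4]=[O:2]>>[H]/N=C(\C/[C:1](C)=[N:6]/[H])[CH:4]([OH:2])[CH3:7]`. In this step a carbon-carbon bond forms, a hydrogen-oxygen bond forms, a carbon-carbon bond breaks, a hydrogen-nitrogen bond breaks, a carbon-nitrogen single bond becomes a double bond and a carbon-oxygen double bond becomes a single bond; the steps of its class, steps that start from one molecule, taken from a public data set and computed anew, all share this pattern of bonds between the same elements. Of a structure only the changing bonds, and which of them have an atom in common, decide on membership; 10 non-hydrogen atoms is the largest member's size. The reactant is a single open chain with an aldehyde group at one end, where C4 is double-bonded to O2 and bears one hydrogen. C4 is joined to a carbon that carries an imine nitrogen with its hydrogen, and that carbon is linked through a methylene group to C1. C1 bears four carbon and nitrogen neighbours: the methylene group, an unlabelled methyl group, the methyl carbon C7 and the amino nitrogen N6. N6 carries two hydrogens, and H6 is one of them. Neither molecule carries a formal charge. In the step C1-C7 breaks and C7-C4 forms, which places a methyl group on C4. N6-H6 breaks and O2-H6 forms, and C4-O2 drops to a single bond, which gives C4 a hydroxyl group made up of O2 and the former H6. C1-N6 rises to a double bond, and the new imine group has one methyl group on C1 and one hydrogen on N6. The product is an open chain with two imine groups and a secondary alcohol at C4. One level throughout, B3LYP-D3(BJ)/def2-SVP, geometries and harmonic frequencies included; 298.15 K, an ideal gas at 1 atm; in this class one molecule passes through the saddle point; each barrier is taken from the minimum at the reactant end of the path. From electronic to Gibbs free energy a barrier adds three changes: zero-point energy, thermal enthalpy, and entropy times minus the temperature. In electronic energy the barrier is 58.5 kcal/mol, in free energy 56.1 kcal/mol: this step's correction comes to -2.4 kcal/mol. In the 53 steps counted for this class the median correction is -2.5 kcal/mol, four in five from -3.8 kcal/mol to -1.2 kcal/mol; this step's correction lies inside that range. An estimate for a further step of the class: its electronic barrier with 2.5 kcal/mol taken off, give or take 1.3 kcal/mol; at least four counted steps in five bear that out. For this step the median correction gives 56.0 kcal/mol, the computed barrier 56.1 kcal/mol: a gap of 0.1 kcal/mol, inside the margin. B3LYP-D3(BJ)/def2-SVP puts this step's electronic barrier too low: on the same geometries ωB97M-V/def2-TZVP gives 65.6 kcal/mol.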